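What could the forecaster see, and what could it not? It had the structures, the bonds that change, and the level and medium of the calculation, and it had no number from that calculation. The step it looked at is this: `[CH2:5]=[O+:4][O-:7].c1cc([CH:9]=[CH2:1])co1>>c1cc([C@@H:9]2[O:7][O:4][CH2:5][CH2:1]2)co1`.

As drawn, from left to right, this step is a 1,3-dipolar cycloaddition of a carbonyl oxide to an alkene.

Partner A is `[CH2:5]=[O+:4][O-:7]`, which bears O4, C5 and O7, and partner B is `[CH2:1]=[CH:9]c1ccoc1`, which bears C1 and C9.

The drawing can be read without any computer. Two bonds must form, C5-C1 and O7-C9. C5-O4 drops to a single bond, and C1-C9 drops to a single bond. The product carries a five-membered ring with an oxygen-oxygen bond, and the furan ring hangs on that new ring as a substituent. The drawing leaves three things open: how high the climb is, how long the two new bonds are at the saddle point, and where on the path that saddle point stands.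

The forecaster reasoned that partner A would be strongly polarized. It expected O7 to be the nucleophilic end and C5 the electrophilic end. The forecaster pictured the furan ring donating electron density toward C1 and letting C9 carry positive charge. The forecaster concluded that the barrier should be very low because the electronic complementarity would be strong and partner A very reactive. The forecaster expected an early transition state with both partners still distant from their product geometries. Both forming distances should be long, by the same argument. The forecaster expected C5-C1 to be the shorter of the two. It reasoned that conjugation with the furan ring would stabilize C9 enough for O7 to stay distant.

Now the first open question: how high is the climb? Unless something else is named, an energy here is an electronic energy at ωB97X-D/def2-TZVP on geometries from B3LYP-D3(BJ)/def2-SVP in the gas phase, and a barrier is counted from the complex of the two partners. This step's numbers are for its endo transition state, which lies above the exo one. The calculation gives a barrier in electronic energy above the complex of the two partners at ωB97X-D/def2-TZVP//B3LYP-D3(BJ)/def2-SVP in the gas phase that comes to 4.8 kcal/mol. The blind forecast of 6.0 kcal/mol for the barrier in electronic energy above the complex of the two partners at ωB97X-D/def2-TZVP//B3LYP-D3(BJ)/def2-SVP in the gas phase lies 1.2 kcal/mol over the calculated value and counts as a hit.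

A barrier says nothing yet about where the path ends, so that has to be asked as well. Across the whole path the calculation finds a -59.7 kcal/mol reaction energy in electronic energy between the minima at the two ends of the path at ωB97X-D/def2-TZVP//B3LYP-D3(BJ)/def2-SVP in the gas phase.

What, then, are the distances? Take the carbon-carbon bond. The optimised structures have C5-C1 measuring 1.54 Å at the product end of the path and C5-C1 measuring 2.45 Å at the transition state. The forecast of 2.15 Å for C5-C1 is 0.30 Å shorter than the calculated value.

The oxygen-carbon bond comes next, with the same two questions put to it. The path offers O7-C9 measuring 1.44 Å at the product end of the path and O7-C9 measuring 2.55 Å at the transition state. The forecast of 2.42 Å for O7-C9 is 0.13 Å shorter than the calculated value and counts as a hit.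

What does reaching the saddle point ask of each molecule? Reshaping has its price, and the calculation assigns 3.0 kcal/mol of electronic energy to distort partner A into its transition-state shape at B3LYP-D3(BJ)/def2-SVP in the gas phase. For the other molecule it assigns 1.3 kcal/mol of electronic energy to distort partner B into its transition-state shape at B3LYP-D3(BJ)/def2-SVP in the gas phase. Against these costs stands an electronic interaction energy of -10.0 kcal/mol between the two distorted partners at the transition state at B3LYP-D3(BJ)/def2-SVP in the gas phase.

Distances and energies still leave the electrons out of account, and the last open question needs them. The charges are IAO charges and the bond orders are of Wiberg's kind, in the IAO basis, at B3LYP-D3(BJ)/def2-SVP. The saddle point carries C5-C1 with a bond order of 0.21 at the transition state and O7-C9 with a bond order of 0.13.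

And the two bonds drawn double in the reactants, what has become of them at that point? The optimised structure has C5-O4 with a bond order of 1.44 at the transition state and C1-C9 with a bond order of 1.69.

Has charge crossed between the two molecules? Partner A has taken up 0.08 e of charge at the transition state, and partner B has given up 0.08 e of charge at the transition state. One further figure for the pair of new bonds is a synchronicity of 0.79 at the transition state.

How far has each new bond come? C5-C1 stands at 20% of its change in bond order at the transition state, and O7-C9 stands at 13% of its change in bond order. The two forming bonds have made 17% of their change in bond order on average. On the place of the saddle point along the path, the blind forecast that the transition state would be early holds: the transition state is early.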